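What did the forecaster have to go on? It saw the structures and the bonds that change, and it saw no number of the calculation. The structures are these: `C(CCNC([C@@H]1CC(C)(NC1(C)C)C)=O)[N:7](CCC[CH2:4][Br:5])[C@@H](C)C(=O)Nc1c(C)cccc1C>>Cc1cccc(C)c1NC(=O)[C@@H]([N+:7]1(CCCNC(=O)[C@@H]2CC(C)(NC2(C)C)C)CCC[CH2:4]1)C.[Br-:5]`. As drawn, the step is a cyclisation in which an amine expels bromide from its own chain. N7 bears three carbon groups in the reactant, and one of them is the four-carbon chain that ends in C4 and Br5. The product holds a five-membered ring with a positive nitrogen, and bromide stands beside it as an anion. N7-C4 forms and C4-Br5 breaks.

What has to be known is how high the barrier stands and how long the two changing bonds are at the transition state. The forecaster reasoned that a neutral molecule would give a cation and an anion. It expected this separation of charge to be costly in the gas phase. The forecaster argued that the five-membered closure should lower the barrier. It thought that the good leaving group and the open methylene at C4 would help too. The forecaster pictured the flexible chain folding the amide and amine hydrogens toward the departing bromide. It reasoned that the branched carbon on N7 should work against the attack. The forecaster concluded that the helping factors should lower the barrier only in part. For the geometry it expected the bromide to be clearly stretched away from C4 and the new bond to be fairly advanced.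

What does the calculation say to this? The energies and coordinates are those of a neural network potential named OrbMol v2. Counting starts at the starting minimum, in gas-phase electronic energy.

How high, then, is the barrier? The calculation puts the step at a 23.7 kcal/mol barrier. The blind forecast of 21.0 kcal/mol for the barrier ended up 2.7 kcal/mol too low. One starting conformer stands behind the barrier.

How do the two sides compare in energy? This step has a reaction energy of -10.7 kcal/mol, from start to end of the path, the products staying together as an ion pair.

The Wiberg bond orders stem from GFN2-xTB. How far have the two bonds changed at the saddle point? The structure there carries a bond order of 0.31 for N7-C4 at the saddle and a bond order of 0.56 for C4-Br5.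

And how long is the breaking bond? The reactant has C4-Br5 at 1.95 Å at the path's reactant end. The saddle point has C4-Br5 of length 2.49 Å in the transition structure. The forecast of 2.50 Å for C4-Br5 was 0.01 Å too long.

The new bond remains to be asked about. The product has N7-C4 of length 1.53 Å at the product end of the path. The optimised saddle point has N7-C4 of length 2.07 Å at the saddle. The forecast of 2.10 Å for N7-C4 lay 0.03 Å too long. The potential approximates ωB97M-V in def2-TZVPD.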